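Let us start with what stands on the board, `C[C:8](=[CH2:1])[O:5][CH2:9]/[CH:3]=[CH:4]/c1ccoc1`. C8 carries a methyl group, the terminal methylene C1 through a double bond, and the oxygen O5. O5 is tied to the methylene C9, C9 to C3, and C3 is doubly bonded to C4. C4 bears a furan ring, attached through the ring carbon next but one to the ring oxygen. We have, then, two carbon-carbon double bonds joined by a bridge of two atoms, O5 and C9.

Now the product, `C[C:8]([CH2:1][C@H:4](c1ccoc1)[CH:3]=[CH2:9])=[O:5]`. C1-C4 forms, and O5-C9 breaks. C8-O5 rises to a double bond, and we read a methyl ketone. C9-C3 rises to a double bond, which leaves a terminal vinyl group. C1-C8 drops to a single bond, and C3-C4 drops to a single bond. C4 ends up as a stereocentre holding the furan ring, the vinyl group, the new link to C1 and one hydrogen.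

At the saddle point the reacting atoms C1, C8, O5, C9, C3 and C4 form a ring of six atoms, and the calculation finds it as a chair. The geometries of this saddle point and of the minima on both sides were optimised at B3LYP-D3(BJ)/def2-SVP; the other levels are single points on those geometries.

What do we want to know? How high is the barrier at the level of the geometries? What number does each of the other levels give for this same step? And by how much does each stand off from the geometry's own level?

We now need energies, and our convention for them is this: energies are given in electronic energy at B3LYP-D3(BJ)/def2-SVP in the gas phase, unless something else is named, and a barrier is counted from the reactant at its lowest located minimum.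

For the barriers, keeping the structures of the saddle point and of the minima on both sides as B3LYP-D3(BJ)/def2-SVP gave them, the barrier in electronic energy above the reactant at its lowest located minimum in the gas phase is 27.7 kcal/mol at B3LYP-D3(BJ)/def2-SVP, 26.7 kcal/mol at B3LYP-D3(BJ)/def2-TZVP, 34.4 kcal/mol at M06-2X/6-31G(d), 30.9 kcal/mol at PBE0-D3(BJ)/def2-SVP and 34.7 kcal/mol at ωB97X-D/def2-SVP.

The reaction energies get their own corner. At the level of the geometries we find a reaction energy of -14.4 kcal/mol in electronic energy between the separate, relaxed molecules of the two sides at B3LYP-D3(BJ)/def2-SVP in the gas phase. Beside it we write a reaction energy of -13.6 kcal/mol in electronic energy between the separate, relaxed molecules of the two sides at B3LYP-D3(BJ)/def2-TZVP//B3LYP-D3(BJ)/def2-SVP in the gas phase. Next comes a reaction energy of -14.6 kcal/mol in electronic energy between the separate, relaxed molecules of the two sides at M06-2X/6-31G(d)//B3LYP-D3(BJ)/def2-SVP in the gas phase. Then we have a reaction energy of -15.7 kcal/mol in electronic energy between the separate, relaxed molecules of the two sides at PBE0-D3(BJ)/def2-SVP//B3LYP-D3(BJ)/def2-SVP in the gas phase. The remaining entry is a reaction energy of -17.3 kcal/mol in electronic energy between the separate, relaxed molecules of the two sides at ωB97X-D/def2-SVP//B3LYP-D3(BJ)/def2-SVP in the gas phase.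

Now the shifts of the barrier, level by level in the same order. Set against B3LYP-D3(BJ)/def2-SVP, B3LYP-D3(BJ)/def2-TZVP//B3LYP-D3(BJ)/def2-SVP moves the barrier, counted from the reactant at its lowest located minimum, by 1.0 kcal/mol, which counts as about the same, both in electronic energy in the gas phase. Set against B3LYP-D3(BJ)/def2-SVP, M06-2X/6-31G(d)//B3LYP-D3(BJ)/def2-SVP raises the barrier, counted from the reactant at its lowest located minimum, by 6.7 kcal/mol, both in electronic energy in the gas phase. Set against B3LYP-D3(BJ)/def2-SVP, PBE0-D3(BJ)/def2-SVP//B3LYP-D3(BJ)/def2-SVP raises the barrier, counted from the reactant at its lowest located minimum, by 3.2 kcal/mol, both in electronic energy in the gas phase. Set against B3LYP-D3(BJ)/def2-SVP, ωB97X-D/def2-SVP//B3LYP-D3(BJ)/def2-SVP raises the barrier, counted from the reactant at its lowest located minimum, by 7.0 kcal/mol, both in electronic energy in the gas phase.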